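Groups at the reacting atoms, straight off the drawing: `Cl[C:10]([CH:2]=[C:6]=[O:1])=[O:3].COc1ccccc1[C:7](C)=[O:9]>>COc1ccccc1[C@@:7]1(C)[O:3][C:10](Cl)=[CH:2][C:6](=[O:1])[O:9]1`. The step drawn here, read from left to right, is a [4+2] cycloaddition of an alpha-oxoketene with a carbonyl compound to a 1,3-dioxin-4-one. Note to self, read the left molecule as a three-carbon chain. At one end sits an acid chloride carbon, C10, which bears chlorine and has a double bond to O3. C10 is joined to C2, which carries one hydrogen. C2 has a double bond to the ketene carbon C6, and C6 has a double bond to O1, so C6 bears no other group. The right molecule is a ketone. Its carbonyl carbon C7 bears a methyl group and a benzene ring, and O9 is its carbonyl oxygen. That benzene ring has a methoxy group on the ring carbon next to the one holding C7.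

Now the bonds. Two bonds form, both between the two molecules: O3-C7 forms and C6-O9 forms. Along the chain, O3-C10 drops to a single bond, C10-C2 rises to a double bond and C2-C6 drops to a single bond. In the ketone, C7-O9 drops to a single bond.

What is new in the product is a six-membered ring holding two oxygens. C7 now bears O3, O9, the methyl group and the benzene ring, and it is drawn as a stereocentre. C10 bears chlorine and O3, C2 keeps its hydrogen, and C6 bears O1 and O9. Geometries from B3LYP-D3(BJ)/def2-SVP; on them electronic energies in the gas phase, barriers from the complex of the two partners. A complex of the two molecules lies 10.3 kcal/mol below them at B3LYP-D3(BJ)/def2-SVP, and the saddle point 2.3 kcal/mol below them: counted from the separated molecules the barrier would be negative, so the barriers here count from the complex. The depth of the complex is no sharp number here: in a double-zeta basis close partners borrow each other's basis functions, and that lowers both the complex and the transition state by a few kcal/mol against the separated molecules. +1.5 kcal/mol: by so much this step's barrier moves from B3LYP-D3(BJ)/def2-SVP, 8.0 kcal/mol, to B3LYP-D3(BJ)/def2-TZVP, 9.5 kcal/mol. The class's own record, 248 steps computed alike: a median move of +1.7 kcal/mol, eight of ten from +0.8 kcal/mol to +2.4 kcal/mol: this step lies inside that span. Add the class's median to a barrier at B3LYP-D3(BJ)/def2-SVP: in eight of ten or more of these steps the sum lay within 0.9 kcal/mol of the barrier at B3LYP-D3(BJ)/def2-TZVP; on a next step of the class allow for as much. This step's own sum, 9.7 kcal/mol, misses its barrier at B3LYP-D3(BJ)/def2-TZVP by 0.2 kcal/mol: within the allowance; taken as it is, the barrier at B3LYP-D3(BJ)/def2-SVP misses that at B3LYP-D3(BJ)/def2-TZVP by 1.5 kcal/mol; this step is itself among the 248 steps counted.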